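The bonds to be made and broken in `C1COC([CH:3]=[O+:2][BH3-:1])O1>>C1COC([CH2:3][O:2][BH2:1])O1` are these: H1-C3 forms and B1-H1 breaks, with H1 passing from boron to carbon. The reactant joins a borane unit to the oxygen atom of a formyl group. B1 bears three hydrogen atoms, H1 among them, and a formal negative charge; it is bound to O2, which bears a formal positive charge. O2 is double-bonded to C3, the formyl carbon, and C3 bears one hydrogen atom and a ring carbon. That ring carbon carries one hydrogen atom and stands between the two oxygen atoms of a five-membered ring, whose other two members are saturated carbon atoms. In the product, C3-O2 drops to a single bond, and C3 now bears two hydrogen atoms, the former H1 among them. B1 now bears two hydrogen atoms and no formal charge, and O2 bears none either. The numbers of 44 reactions of our own computing, each, as drawn, a hydride shift from boron to carbon in the Lewis adduct of a borane and a carbonyl compound, stand together on a card (a summary in numbers, counted over reactions of one class) of this reaction's class; these reactions all start from the adduct of formaldehyde, an aldehyde whose formyl group stands on a saturated carbon, methyl glyoxylate, or a ketone, and borane or dimethylborane, and have their barrier counted from that adduct, not from the free reactants. Electronic energies throughout, at ωB97M-V/def2-TZVP//B3LYP-D3(BJ)/def2-SVP in the gas phase; barriers are measured from the minimum at the reactant end of the path. The card's barriers: median 13.2 kcal/mol; eight in ten from 11.0 kcal/mol to 14.8 kcal/mol. With each member left out in turn, the median of the others misses its barrier by 1.1 kcal/mol on the mean and comes within two kcal/mol for 82% of them. The estimate for this reaction is 13.2 kcal/mol: the median of the members beside it. Calculated, this reaction's barrier is 13.2 kcal/mol. Held against the range that eight in ten of the card's barriers fill, this barrier lies inside it. The estimate meets the calculated barrier to the tenth; the card's mean error is 1.1 kcal/mol. At the saddle point, eight of ten of the card's reactions show H1-C3 at 1.95 Å to 2.12 Å; estimate 2.06 Å, calculation 2.08 Å; eight of ten of the card's reactions show B1-H1 at 1.24 Å to 1.26 Å; estimate 1.24 Å, calculation 1.24 Å.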